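Read as drawn, `CC[C:4]([CH:9]=[CH2:7])=[CH2:5].CC(=O)/[CH:6]=[CH:1]/Cl>>CC[C:4]1=[CH:9][CH2:7][C@@H:6](C(C)=O)[C@H:1](Cl)[CH2:5]1` puts an ethyl group on C4, next to the methylene end C5, an acetyl group on C6 and a chlorine on C1. C9 links C4 to C7. Two bonds form, C7-C6 and C5-C1, and a ring of six carbon atoms closes. C9-C4 rises to a double bond, while C7-C9, C4-C5 and C6-C1 each drop to a single bond. The step drawn here, read from left to right, is a Diels-Alder reaction. The transition state on this path is endo, with the acetyl carbonyl group s-cis to the reacting C6-C1 double bond, and its reacting atoms form a ring of six atoms.

The forecaster reasoned that the acetyl group on C6 would lower the lowest unoccupied orbital of the alkene and act as the main activating factor. It thought the ethyl group on C4 would raise the highest occupied orbital of the diene a little. The forecaster judged that the chlorine on C1 would slow the step slightly. The forecaster expected a strongly exothermic reaction, since pi bonds should give way to sigma bonds. It expected the adjacent chlorine and acetyl groups to temper that slightly.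

Turning to the energies, what follows is electronic energy at ωB97M-V/def2-TZVP on geometries from B3LYP-D3(BJ)/def2-SVP in the gas phase, with each barrier counted from the separated molecules, wherever nothing else is named. The calculation gives a barrier that comes to 16.1 kcal/mol in electronic energy above the separated molecules at ωB97M-V/def2-TZVP//B3LYP-D3(BJ)/def2-SVP in the gas phase. On the height of this climb, the blind forecast of 23.0 kcal/mol for the barrier in electronic energy above the separated molecules at ωB97M-V/def2-TZVP//B3LYP-D3(BJ)/def2-SVP in the gas phase lies 6.9 kcal/mol over the calculated value.

A second zero is the complex that the two molecules form, and above it stands a barrier that comes to 18.8 kcal/mol in electronic energy above the complex of the two partners at ωB97M-V/def2-TZVP//B3LYP-D3(BJ)/def2-SVP in the gas phase. The two zeros can also be compared on the surface where the geometries were optimised. Counted from the complex of the two partners the barrier in electronic energy at B3LYP-D3(BJ)/def2-SVP in the gas phase is 4.9 kcal/mol higher than counted from the separated molecules. One caution: in a basis of this size each partner borrows the other's basis functions once the two are close, which lowers the complex and the transition state by a few kcal/mol against the separated molecules (basis-set superposition).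

The saddle point and the minima can also stay fixed while the method changes. The barrier in electronic energy above the separated molecules in the gas phase, always with the saddle point and the minima on both sides as optimised at B3LYP-D3(BJ)/def2-SVP, comes to 9.2 kcal/mol at B3LYP-D3(BJ)/def2-SVP, 13.3 kcal/mol at M06-2X/6-311+G(d,p), 7.7 kcal/mol at PBE0-D3(BJ)/def2-SVP, 10.9 kcal/mol at PBE0-D3(BJ)/def2-TZVP and 16.1 kcal/mol at ωB97M-V/def2-TZVP. Expressed as a shift, with B3LYP-D3(BJ)/def2-SVP as the reference, M06-2X/6-311+G(d,p)//B3LYP-D3(BJ)/def2-SVP gives a barrier, counted from the separated molecules, that is 4.1 kcal/mol higher, in electronic energy in the gas phase. In the same terms, with B3LYP-D3(BJ)/def2-SVP as the reference, PBE0-D3(BJ)/def2-SVP//B3LYP-D3(BJ)/def2-SVP gives a barrier, counted from the separated molecules, that is 1.5 kcal/mol lower, in electronic energy in the gas phase, while with B3LYP-D3(BJ)/def2-SVP as the reference, PBE0-D3(BJ)/def2-TZVP//B3LYP-D3(BJ)/def2-SVP gives a barrier, counted from the separated molecules, that is 1.7 kcal/mol higher, in electronic energy in the gas phase.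

The continuum models come last. For acetonitrile, going from the gas phase to a conductor-like polarizable continuum model of acetonitrile at B3LYP-D3(BJ)/def2-SVP, in electronic energy, moves the barrier, counted from the separated molecules, by 0.6 kcal/mol: the two values count as about the same, and going from the gas phase to the SMD (solvation model based on density) continuum model of acetonitrile at B3LYP-D3(BJ)/def2-SVP, in electronic energy, moves the barrier, counted from the separated molecules, by 0.6 kcal/mol: the two values count as about the same. For toluene, going from the gas phase to a conductor-like polarizable continuum model of toluene at B3LYP-D3(BJ)/def2-SVP, in electronic energy, moves the barrier, counted from the separated molecules, by 0.3 kcal/mol: the two values count as about the same, and going from the gas phase to the SMD (solvation model based on density) continuum model of toluene at B3LYP-D3(BJ)/def2-SVP, in electronic energy, moves the barrier, counted from the separated molecules, by 0.7 kcal/mol: the two values count as about the same.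

The step leads on to the product. The path ends with a reaction energy that comes to -46.0 kcal/mol in electronic energy between the minima at the two ends of the path at ωB97M-V/def2-TZVP//B3LYP-D3(BJ)/def2-SVP in the gas phase. The same path also shows a reaction energy that comes to -43.0 kcal/mol in electronic energy between the minima at the two ends of the path at B3LYP-D3(BJ)/def2-SVP in the gas phase. The separate molecules show a reaction energy that comes to -49.3 kcal/mol in electronic energy between the separate, relaxed molecules of the two sides at ωB97M-V/def2-TZVP//B3LYP-D3(BJ)/def2-SVP in the gas phase. The blind forecast of -36.0 kcal/mol for the reaction energy in electronic energy between the separate, relaxed molecules of the two sides at ωB97M-V/def2-TZVP//B3LYP-D3(BJ)/def2-SVP in the gas phase lies 13.3 kcal/mol over the calculated value.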